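Beside the atoms that react in this step stand an acetyl group and a methyl ester group, each one bond from a bridgehead carbon: `COC(=O)[C:3]1=[CH:6][C@H:2]2[C:9](=O)[O:4][C@@H:8]1[CH:5]=[C:10]2C(C)=O>>COC(=O)[c:3]1[cH:6][cH:2][c:10](C(C)=O)[cH:5][cH:8]1.O=[C:9]=[O:4]`. The step drawn here, read from left to right, is a retro-Diels-Alder loss of carbon dioxide from the bicyclic adduct of a 2-pyrone and an alkyne. The reactant is bicyclic, with C2 and C8 as bridgeheads, each carrying one hydrogen. Three bridges of two atoms join them. C6 and C3 make one, C10 and C5 another, and C9 and O4 the third, a lactone unit in which C9 also carries a carbonyl oxygen and is bonded to C2, while O4 is bonded to C8. The methyl ester group stands on C3, next to C8; the acetyl group stands on C10, next to C2. The two carbon bridges and the bridgeheads make up a ring of six carbons, in which C6-C3 and C10-C5 are drawn double and C2-C6, C2-C10, C3-C8 and C8-C5 are drawn single. On the product side stand two separate molecules. One is a benzene ring built from those same six carbons, with the ester on C3 and the acetyl on C10 para to each other. The other is carbon dioxide, made of C9, O4 and the carbonyl oxygen. No new bond joins atoms that were apart in the reactant. Two bonds, C2-C9 and C8-O4, break. O4-C9 rises to a double bond. C2 and C8 each end with two ring neighbours and one hydrogen. Reaction energies are differences between the separate, relaxed molecules of the two sides; the two levels differ in how the energy is computed, not in the structures: the geometries are those of B3LYP-D3(BJ)/def2-SVP; electronic energies in the gas phase are used throughout. The reaction energy of this step is -46.4 kcal/mol at B3LYP-D3(BJ)/def2-SVP, -42.9 kcal/mol at ωB97M-V/def2-TZVP; the shift is +3.5 kcal/mol. Over 367 counted steps of this class, the shift has a median of +3.6 kcal/mol, eight of ten from +3.0 kcal/mol to +4.4 kcal/mol; among those counted, this step lies inside that span. For a further step of this class, add 3.6 kcal/mol to the value at B3LYP-D3(BJ)/def2-SVP, and the result estimates that step's reaction energy at ωB97M-V/def2-TZVP, with a margin of 0.8 kcal/mol (how far that span reaches from its median); what the margin covers is the shift's spread among the counted steps, not the error of either level. On this step: -46.4 kcal/mol plus 3.6 kcal/mol gives -42.8 kcal/mol, where ωB97M-V/def2-TZVP gives -42.9 kcal/mol; the two values lie 0.1 kcal/mol apart, inside the margin.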